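The frontier orbital energies of the two reactants are the place to begin, and here partner A is `CCC(=O)[C:4]1=[CH:12][CH2:10][CH2:3][CH:13]=[C:5]1C`, which bears C3, C4, C5, H3, C10, H10, C12 and C13, and partner B is `[CH:8]#[C:1]Cl`, which bears C1 and C8. Energies are given in electronic energy at ωB97M-V/def2-TZVP//B3LYP-D3(BJ)/def2-SVP in the gas phase and a barrier is counted from the separated molecules, unless something else is named. The calculation places the HOMO of partner A at -6.1 eV at B3LYP-D3(BJ)/def2-SVP and the LUMO of partner A at -1.6 eV at B3LYP-D3(BJ)/def2-SVP. Alongside these stand the HOMO of partner B at -7.5 eV at B3LYP-D3(BJ)/def2-SVP and the LUMO of partner B at 0.9 eV at B3LYP-D3(BJ)/def2-SVP. Which pairing of a filled with an empty orbital has the narrower gap? The gap from the HOMO of partner B to the LUMO of partner A at B3LYP-D3(BJ)/def2-SVP, 5.9 eV, is smaller than the gap from the HOMO of partner A to the LUMO of partner B at B3LYP-D3(BJ)/def2-SVP, 7.0 eV.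

With the orbitals in hand, the drawn step can be read: `CCC(=O)[C:4]1=[CH:12][CH2:10][CH2:3][CH:13]=[C:5]1C.Cl[C:1]#[CH:8]>>CCC(=O)[c:4]1[cH:12][cH:10][cH:3][cH:13][c:5]1C.Cl[CH:1]=[CH2:8]`. The step drawn here, read from left to right, is a transfer of two hydrogens from a cyclohexadiene to an alkyne, drawn as one step.

Partner A is built on a six-membered ring with two ring double bonds. In that ring, C4 bears a ketone group with an ethyl arm and C5 bears a methyl group, while C10 and C3 are the neighbouring saturated carbons that give up H10 and H3. Two bonds form, H10-C8 and H3-C1, and two break, H10-C10 and C3-H3. The triple bond C8-C1 becomes a double bond, and the ring of partner A ends as a benzene ring. Chlorine sits on C1, which receives H3, and C8 receives H10. Do the two arriving hydrogens differ at the saddle point? Do they move as a pair?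

By bond order is meant the Wiberg bond order in the IAO basis, by charge the IAO charge, at B3LYP-D3(BJ)/def2-SVP. The path has a single stage. The two breaking bonds start from H10-C10 measuring 1.10 Å at the reactant end of the path and C3-H3 measuring 1.11 Å, and the two new bonds end with H10-C8 measuring 1.09 Å at the product end of the path and H3-C1 measuring 1.09 Å. Between these ends, the saddle point shows lengths of 1.56 Å for H10-C8 and 1.53 Å for H3-C1 and 1.24 Å for H10-C10 and 1.23 Å for C3-H3 at the transition state. In terms of bonding, the bond order of H10-C8 at the transition state, 0.28, and that of H3-C1, 0.28, are about the same, and the bond order of H10-C10 at the transition state, 0.63, and that of C3-H3, 0.64, are about the same. Along the reaction coordinate, along the path H10-C8 and H3-C1 change together, and along the path H10-C10 and C3-H3 change together. Where between reactant and product does this structure lie? On average the four forming and breaking bonds stand at 31% of their change in bond order at the transition state, and the transition state is early.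

Which way does electron density move? A carbon of partner A carries a charge of -0.24 e on C10 at the reactant end of the path and a charge of -0.21 e on C10 at the transition state, and a carbon of partner B carries a charge of -0.24 e on C8 at the reactant end of the path and a charge of -0.27 e on C8 at the transition state.

How high is the climb to this structure? The calculation gives a barrier of 34.2 kcal/mol above the separated molecules, in electronic energy at ωB97M-V/def2-TZVP//B3LYP-D3(BJ)/def2-SVP in the gas phase. What does it cost to bend each partner into shape, and what do the bent partners return? The 22.0 kcal/mol of electronic energy to distort partner A, the 15.0 kcal/mol of electronic energy to distort partner B and the electronic interaction energy of -13.7 kcal/mol between them add up to the barrier of 23.3 kcal/mol in electronic energy above the separated molecules at B3LYP-D3(BJ)/def2-SVP in the gas phase. Where does the step end? It ends at a reaction energy that comes to -56.5 kcal/mol between the separate, relaxed molecules of the two sides, in electronic energy at ωB97M-V/def2-TZVP//B3LYP-D3(BJ)/def2-SVP in the gas phase.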